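Read off the drawing `COC(=O)C[C:7]1=[C:3](Cl)[CH2:2][S:6](=O)(=O)[CH2:1]1>>COC(=O)C[C:7]([C:3](Cl)=[CH2:2])=[CH2:1].O=[S:6]=O`, the groups beside the reacting atoms are these: C3 carries a chlorine atom, and C7 carries a methylene that leads on to a methyl ester. S6 bears two oxygens and stands between the methylenes C1 and C2, which carry nothing but hydrogens besides their ring bonds. C1 is joined to C7 and C2 to C3, and C3 and C7 share the double bond of the ring. The starting molecule is a five-membered ring of one sulfur and four carbons, with the chloro group and the ester side chain on neighbouring carbons. In the reaction the C2-S6 and C1-S6 bonds break, and S6 leaves the ring with both of its oxygens as sulfur dioxide. The other product is an open-chain diene. In it, C2-C3 rises to a double bond, C7-C1 rises to a double bond, and C3-C7 drops to a single bond. C1 and C2 are now the two methylene ends of that diene. A card (the numbers of one class's reactions, counted together) of this reaction's class rests on 34 reactions that we have computed ourselves; each is, as drawn, a cheletropic loss of sulfur dioxide from a 3-sulfolene to a diene; without exception they start from a 3,4-disubstituted 3-sulfolene with a chloro, methoxy, methoxycarbonyl or trifluoromethyl group on a double-bond carbon of the ring; in all they have 9 to 13 non-hydrogen atoms. From member to member of the card the group on the other double-bond carbon changes. Electronic energies throughout, at ωB97M-V/def2-TZVP//B3LYP-D3(BJ)/def2-SVP in the gas phase; barriers are measured from the minimum at the reactant end of the path. The barriers on the card centre on a median of 33.9 kcal/mol and, for eight of ten, stay between 30.8 kcal/mol and 35.3 kcal/mol. With each member left out in turn, the median of the others misses its barrier by 1.7 kcal/mol on the mean and comes within two kcal/mol for 68% of them. For this reaction, left out of the count, the card says 34.0 kcal/mol. This reaction's own calculation finds a barrier of 33.5 kcal/mol. This reaction's barrier falls inside the span of eight of ten of the card's barriers. By 0.5 kcal/mol the estimate is too high: a miss smaller than the card's mean error, 1.7 kcal/mol. For the two breaking bonds the card keeps two counts: one of the shorter and one of the longer in each reaction; at the saddle point, for the shorter breaking bond (C2-S6 here) eight of ten of the card's reactions have 2.07 Å to 2.23 Å, the card estimates 2.19 Å, and the calculation gives 2.25 Å; for the longer breaking bond (C1-S6 here) eight of ten of the card's reactions have 2.36 Å to 2.42 Å, the card estimates 2.40 Å, and the calculation gives 2.40 Å.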